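At the saddle point of this step, how long is the one bond that has to form, and where between the two ends of the path does that point lie? The step is drawn as `CO[C:8](=[CH2:7])[CH-:9][N+:4]#[C:1]c1ccncc1>>CO[C:8]1=[CH:9][N:4]=[C:1](c2ccncc2)[CH2:7]1`. As drawn, from left to right, this step is a 1,5-electrocyclisation of a C-vinyl nitrile ylide.

Reading the drawing, the open chain carries the methoxy group on C8 and a pyridine ring on C1, while C9 bears the formal negative charge and N4 the formal positive one. The bond C1-C7 forms, and no bond breaks. The product is drawn with a five-membered ring. Within the chain, C8-C7 drops to a single bond and C9-C8 rises to a double bond, while C1-N4 is drawn triple on the left and double on the right. What, then, does the saddle point look like?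

The optimised structure, which has a single imaginary frequency of 355i cm-1, shows C1-C7 at 2.45 Å at the transition state, to be set against C1-C7 at 1.51 Å at the product end of the path. The charges are IAO charges and the bond orders are of Wiberg's kind, in the IAO basis, at B3LYP-D3(BJ)/def2-SVP. How far has the new bond come in these terms? C1-C7 stands at 24% of its change in bond order at the transition state, with a C1-C7 bond order of 0.29. What of the bonds in the chain? The carbon backbone shows a C8-C7 bond order of 1.50 and a C9-C8 bond order of 1.23. Around nitrogen, the calculation has a C1-N4 bond order of 1.86 and a C9-N4 bond order of 1.44. This is an early transition state, and along the path the bonds change in one stage.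

Does charge pass between the two carbons that join? The calculation places a charge of 0.00 e on C1 at the reactant end of the path beside a charge of 0.05 e on C1 at the transition state. For the methylene end, it places a charge of -0.41 e on C7 at the reactant end of the path beside a charge of -0.42 e on C7 at the transition state.

How high is the climb to this point, and where does the step end? Here the level is ωB97M-V/def2-TZVP//B3LYP-D3(BJ)/def2-SVP in the gas phase, energies are told in free energy (low modes after Grimme, 1 M) and a barrier is measured from the reactant at its lowest located minimum, save where something else is named. The calculation finds an 11.6 kcal/mol barrier above the reactant at its lowest located minimum, in free energy (low modes after Grimme, 1 M) at ωB97M-V/def2-TZVP//B3LYP-D3(BJ)/def2-SVP in the gas phase. The closure of the ring ends with a reaction energy that comes to -46.9 kcal/mol between the reactant and the product, each at its lowest located minimum, in free energy (low modes after Grimme, 1 M) at ωB97M-V/def2-TZVP//B3LYP-D3(BJ)/def2-SVP in the gas phase.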